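I start at the reactant end, with the two molecules exactly as drawn. The whole change is `C[c:3]1nc[cH:2][n:6][n:4]1.COc1cccc([C:5]#[CH:8])c1>>COc1cccc(-[c:5]2[cH:2]cn[c:3](C)[cH:8]2)c1.[N:6]#[N:4]`. I take the ring partner: `C[c:3]1nc[cH:2][n:6][n:4]1`. It is a six-membered ring with three nitrogens. C3 carries the methyl group and is bonded to N4. C2 carries a hydrogen and is bonded to N6. N4 and N6 are bonded to each other. Now the other partner: `[CH:8]#[C:5]c1cccc(OC)c1`. Its triple bond joins C5 and C8. C5 carries a benzene ring with a methoxy group, and C8 carries a hydrogen.

On the other side of the arrow I see `COc1cccc(-[c:5]2[cH:2]cn[c:3](C)[cH:8]2)c1` and `[N:6]#[N:4]`. The new ring is six-membered and holds one nitrogen. I walk around it: C5, C2, a further carbon, the remaining nitrogen, C3, C8, and back to C5. N4 and N6 have left that ring as dinitrogen. I count the bonds. Two bonds form: C3-C8 and C2-C5. Two bonds break: C3-N4 and N6-C2. That settles the bookkeeping. I name the step now.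

As drawn, from left to right, this step is a Diels-Alder reaction of a triazine or pyridazine with an alkyne in which dinitrogen leaves in the same kinetic step. From the saddle point the path followed at this level leads down to the aromatic ring and dinitrogen and passes the bicyclic adduct's geometry without stopping at a minimum.

I fix my terms next. Unless something else is named, an energy here is an electronic energy at B3LYP-D3(BJ)/def2-SVP in the gas phase and a barrier is counted from the complex of the two partners. Bond orders are Wiberg bond orders in the IAO basis. I put my eye on C3 and C8, then on C2 and C5, and then on C3-N4 and N6-C2 inside the ring. 2% of the way along the stretch of the path in which the bonds change, the electronic energy at B3LYP-D3(BJ)/def2-SVP in the gas phase lies 21.7 kcal/mol above the complex of the two partners; C3-C8 measures 2.40 Å (bond order 0.10), C2-C5 measures 2.57 Å (0.07), C3-N4 measures 1.35 Å (1.36), N6-C2 measures 1.34 Å (1.44).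

Where does the transition state lie? The transition state lies at 17% of the stretch of the path in which the bonds change. How high is that saddle point? I write down a 30.6 kcal/mol barrier at B3LYP-D3(BJ)/def2-SVP in the gas phase, in electronic energy, above the complex of the two partners. Next to it I set a 31.3 kcal/mol barrier at ωB97M-V/def2-TZVP//B3LYP-D3(BJ)/def2-SVP in the gas phase, in electronic energy, above the complex of the two partners. How far have the bond changes come at that saddle point? Judged by how far the bond changes have come at the transition state, 21% on average (under 40% early, over 60% late), the transition state is early; the per cent of the stretch says where it lies on the way, which is another measure.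

Do the bonds change together or one after the other? Along the path C3-C8 changes before C3-N4, and along the path N6-C2 lags behind C3-C8. Along the path C3-N4 lags behind C2-C5, and along the path N6-C2 lags behind C2-C5. The path runs in two stages through a single transition state, with no minimum between them.

I keep that sequence in hand. I go back to the ring atoms now: C3 with N4, and C2 with N6. I read C3-N4 and N6-C2 there, beside C3-C8 and C2-C5. 75% of the way along the stretch of the path in which the bonds change, the electronic energy at B3LYP-D3(BJ)/def2-SVP in the gas phase lies 19.2 kcal/mol below the complex of the two partners; C3-C8 measures 1.47 Å (bond order 1.13), C2-C5 measures 1.47 Å (1.12), C3-N4 measures 1.85 Å (0.49), N6-C2 measures 1.81 Å (0.53).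

Next, the point at 75% of that stretch is not the path's end: its energy stands 69.9 kcal/mol above the minimum at the product end of the path. For the whole step I note a reaction energy of -89.1 kcal/mol at B3LYP-D3(BJ)/def2-SVP in the gas phase, in electronic energy, between the minima at the two ends of the path.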